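Let us start with what is drawn on the board, `COC/[CH:9]=[CH:8]/[CH2:5][CH2:7]/[CH:1]=[CH:3]/C`. We see a chain with two double bonds, C9 to C8 and C1 to C3, joined through the two methylene carbons C5 and C7. C3 carries a methyl group, and C9 carries a methoxymethyl group. To reach `COC[C@H:9]([C@H:3](C)[CH:1]=[CH2:7])[CH:8]=[CH2:5]`, C3-C9 forms and C7-C5 breaks. C1-C7 rises to a double bond, and so does C5-C8. C3-C1 drops to a single bond, and C8-C9 does too. The reacting atoms make a ring of six at the transition state, in the boat shape.

What would one say from the structures alone? The forecaster reasoned that the boat eclipses the two three-carbon parts and should therefore cost extra repulsion. It thought that the two alkyl-type groups at the ends would ease the barrier slightly. It expected them to add hardly any penalty of their own. For the reaction energy, the forecaster argued that two internal double bonds are traded for two terminal ones, which should cost energy. It thought that the new branching at C3 and C9 would give part of that back, so the step should come out mildly unfavourable.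

Now we need a convention for the energies: what follows is electronic energy at ωB97M-V/def2-TZVP on geometries from B3LYP-D3(BJ)/def2-SVP in the gas phase wherever nothing else is named, with each barrier counted from the reactant at its lowest located minimum. For this saddle point the calculation gives a barrier of 49.8 kcal/mol in electronic energy above the reactant at its lowest located minimum at ωB97M-V/def2-TZVP//B3LYP-D3(BJ)/def2-SVP in the gas phase. On the height of the climb, the blind forecast of 40.0 kcal/mol for the barrier in electronic energy above the reactant at its lowest located minimum at ωB97M-V/def2-TZVP//B3LYP-D3(BJ)/def2-SVP in the gas phase came out 9.8 kcal/mol too low. The blind forecast of 5.0 kcal/mol for the reaction energy in electronic energy between the separate, relaxed molecules of the two sides at ωB97M-V/def2-TZVP//B3LYP-D3(BJ)/def2-SVP in the gas phase came out 3.8 kcal/mol too high.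

Next we walk through the kinds of energy. Zero-point energy is the vibrational energy that a molecule keeps even in its lowest vibrational state. With it we get a barrier of 48.4 kcal/mol in electronic energy with zero-point energy above the reactant at its lowest located minimum at ωB97M-V/def2-TZVP//B3LYP-D3(BJ)/def2-SVP in the gas phase. The thermal terms then bring us to a barrier of 47.9 kcal/mol in enthalpy above the reactant at its lowest located minimum at ωB97M-V/def2-TZVP//B3LYP-D3(BJ)/def2-SVP in the gas phase. The harmonic treatment yields a barrier of 50.4 kcal/mol in free energy (harmonic, 1 atm) above the reactant at its lowest located minimum at ωB97M-V/def2-TZVP//B3LYP-D3(BJ)/def2-SVP in the gas phase. Handling the soft vibrations differently, we arrive at a barrier of 49.7 kcal/mol in free energy (low modes after Grimme, 1 atm) above the reactant at its lowest located minimum at ωB97M-V/def2-TZVP//B3LYP-D3(BJ)/def2-SVP in the gas phase.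

Then we keep the geometries and change the level: with the saddle point and the minima on both sides kept as optimised at B3LYP-D3(BJ)/def2-SVP, the barrier in electronic energy above the reactant at its lowest located minimum in the gas phase comes to 41.9 kcal/mol at B3LYP-D3(BJ)/def2-SVP, 47.2 kcal/mol at M06-2X/6-311+G(d,p), 49.5 kcal/mol at ωB97X-D/6-311+G(d,p), 50.4 kcal/mol at ωB97X-D/def2-SVP and 49.8 kcal/mol at ωB97M-V/def2-TZVP. Against the geometry's own level, set against B3LYP-D3(BJ)/def2-SVP, M06-2X/6-311+G(d,p)//B3LYP-D3(BJ)/def2-SVP raises the barrier, counted from the reactant at its lowest located minimum, by 5.3 kcal/mol, both in electronic energy in the gas phase. Likewise, set against B3LYP-D3(BJ)/def2-SVP, ωB97X-D/def2-SVP//B3LYP-D3(BJ)/def2-SVP raises the barrier, counted from the reactant at its lowest located minimum, by 8.5 kcal/mol, both in electronic energy in the gas phase.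

The surroundings come at the end. For the polar medium, going from the gas phase to the SMD (solvation model based on density) continuum model of acetonitrile at B3LYP-D3(BJ)/def2-SVP, in electronic energy, moves the barrier, counted from the reactant at its lowest located minimum, by 0.4 kcal/mol, which counts as about the same. For the other one, going from the gas phase to the SMD (solvation model based on density) continuum model of toluene at B3LYP-D3(BJ)/def2-SVP, in electronic energy, moves the barrier, counted from the reactant at its lowest located minimum, by 1.0 kcal/mol, which counts as about the same.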